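`C/[C:8](O)=[CH:5]\[CH:4]=[O:2]`

The bonds to be made and broken all lie among C8, C5, C4 and O2 in `C/[C:8](O)=[CH:5]\[CH:4]=[O:2]>>C[C@@:8]1(O)[O:2][CH:4]=[CH:5]1`. A carbon-oxygen bond forms, a carbon-carbon single bond becomes a double bond, a carbon-carbon double bond becomes a single bond and a carbon-oxygen double bond becomes a single bond: this pattern the step shares with the other members of its class, steps that start from one molecule, all from a public data set, all recomputed alike. Membership goes by the changing bonds and by which of them share an atom, not by what else the molecule bears; the largest member has 9 non-hydrogen atoms.

The reactant is an open chain of four carbons and two oxygens, with an enol at one end and an aldehyde at the other. C8 is the enol carbon: it carries a methyl group and a hydroxyl group besides its double bond to C5. C5 and C4 each carry one hydrogen, and C4 is the aldehyde carbon, with O2 as the aldehyde oxygen. Across the C8-C5 double bond the methyl group is drawn on the same side as C4, and the hydroxyl group on the opposite side. Along the chain, O2 stands three bonds from C8. The new bond, C8-O2, joins the aldehyde oxygen to the enol carbon. C8-C5 drops to a single bond, C4-C5 rises to a double bond, and C4-O2 drops to a single bond. The product is a four-membered ring of O2, C4, C5 and C8, with O2 now a ring oxygen between C4 and C8. C8 is now a saturated ring carbon with four different substituents, methyl, hydroxyl, O2 and C5, and the product is drawn as one mirror form of that stereocentre.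

Barriers from the minimum at the reactant end of the path, in electronic energy, in the gas phase, on geometries optimised at B3LYP-D3(BJ)/def2-SVP. This step's barrier is 44.1 kcal/mol at B3LYP/def2-SVP and 43.8 kcal/mol at B3LYP-D3(BJ)/def2-SVP: it moves by -0.3 kcal/mol. Its class, 123 steps computed alike, has a median of +0.3 kcal/mol for that change, with eight of ten from -0.2 kcal/mol to +0.7 kcal/mol: this step lies under the lower end of that span. A small median move, +0.3 kcal/mol: the allowance is what to mind; what carries over to a next step computed alike is the barrier at B3LYP/def2-SVP plus the class's median, with an allowance of 0.5 kcal/mol, as an estimate of the barrier at B3LYP-D3(BJ)/def2-SVP: the sum lay that near in eight of ten or more of the steps counted. This step itself: 44.1 kcal/mol at B3LYP/def2-SVP against 43.8 kcal/mol at B3LYP-D3(BJ)/def2-SVP, 0.3 kcal/mol apart; with the median added 44.4 kcal/mol, 0.6 kcal/mol apart: outside the allowance; on this step the median added makes the miss larger, not smaller. This step belongs to the 123 steps counted.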